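`O=S(c1cc[c:2]([c:4](-[c:9]2[c:11]3c([nH]c([cH:1]3)C(=O)NCC)c(=O)n(C)[cH:3]2)[cH:7]1)-[c:5]1[cH:6]ccc2c1[nH]cc2)(=O)CC`

C9-C4 is where your question about this molecule begins: that bond ties a pyridone ring to a benzene ring. Here is the whole structure: `O=S(c1cc[c:2]([c:4](-[c:9]2[c:11]3c([nH]c([cH:1]3)C(=O)NCC)c(=O)n(C)[cH:3]2)[cH:7]1)-[c:5]1[cH:6]ccc2c1[nH]cc2)(=O)CC`. The motion is the passage of two linked aromatic rings through a common plane. Every bond stays in place throughout, and start and end are drawn alike. The source of the geometries and energies is a neural network potential named OrbMol v2.

On the C9 side, the pyridone ring has a carbonyl and a methyl group on its nitrogen, and the pyrrole ring fused onto it carries an ethyl amide beside its own nitrogen. On the C4 side, the benzene ring has an ethylsulfonyl group beside C7, and its other substituent is an indole joined through C5. That atom belongs to the benzene part of the indole and is bonded to the carbon that carries the indole nitrogen. Next to the axis, C2 bears an aryl ring, C7 bears a hydrogen, C11 belongs to a fused ring and C3 bears a hydrogen. The labels H1, H7 and H3 mark the hydrogens on those edges, with H1 on the pyrrole carbon bonded to C11.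

Which edge meets which as the rings pass? How near do those atoms come? Does the bond C9-C4 itself change? Does the indole hold still? And what does the crossing cost?

Take the shape first, then the energy. At the saddle point C11 faces C7 and C3 faces C2. At the saddle point the angle between the two ring planes comes to 3°; it is about 50° in the form it leaves and about 50° in the form it reaches. The torsion angle C11-C9-C4-C2 measures 177° at the saddle. At the saddle point, where C11 meets C7, H1···H7 is down to 1.70 Å. Where C3 passes C2, H3···C5 closes to 2.16 Å in the transition state. C9-C4 reads 1.49 Å in the transition structure, against 1.48 Å in the form it leaves and 1.48 Å in the form it reaches. The potential aims to copy ωB97M-V with def2-TZVPD. C2-C5 turns as well on the way.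

The zero is the starting form, with gas-phase electronic energy. The crossing costs a barrier of 9.8 kcal/mol. A single initial conformer underlies the barrier. The second minimum sits 3.8 kcal/mol above the first. The profile also gives 6.0 kcal/mol for the reverse step. A last limit belongs with these figures. The passage with C11 facing C2 was not computed.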